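Two molecules meet in `CCS/[CH:5]=[CH:9]/[CH:8]=[CH2:3].FC[CH:6]=[O:1]>>CCS[C@@H:5]1[CH:9]=[CH:8][CH2:3][C@@H:6](CF)[O:1]1`. The diene `[CH2:3]=[CH:8]/[CH:9]=[CH:5]/SCC` carries an ethylthio group on its end carbon C5, and its other end, C3, is a methylene. The aldehyde `[O:1]=[CH:6]CF` has a fluoromethyl group on its carbonyl carbon C6. Two bonds form, C3-C6 and C5-O1, and a six-membered ring closes. In the hydrogen member the diene is `[CH2:3]=[CH:8][CH:9]=[CH2:5]`, with hydrogen on C5 in place of the ethylthio group. So the change sits on C5, an atom that gains a bond.

What might the ethylthio group do there? The forecaster reasoned that the sulfur lone pairs would donate density into the diene. It expected the highest occupied orbital to rise and the coefficient at C3 to grow. That coefficient should sit on the carbon that bonds to the electrophilic carbonyl carbon C6. The forecaster concluded that this donation would be the main term and that the ethylthio member would have the lower barrier. It guessed a figure for that gap.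

Here the level is ωB97M-V/def2-TZVP//B3LYP-D3(BJ)/def2-SVP in the gas phase, energies are told in electronic energy and a barrier is measured from the separated molecules, save where something else is named. Each member's transition state is the exo one; the endo paths are not compared here. The blind forecast that the ethylthio member would have the lower barrier holds: the barrier in electronic energy above the separated molecules at ωB97M-V/def2-TZVP//B3LYP-D3(BJ)/def2-SVP in the gas phase for the hydrogen member, 24.0 kcal/mol, is higher than that for the ethylthio member, 18.2 kcal/mol. On the size of the gap, the blind forecast of 4.0 kcal/mol for the gap by which the ethylthio member would lie below the other, both barriers taken in electronic energy above the separated molecules at ωB97M-V/def2-TZVP//B3LYP-D3(BJ)/def2-SVP in the gas phase, came out 1.8 kcal/mol too small, which counts as a hit. In the calculation, the barrier in electronic energy above the separated molecules at ωB97M-V/def2-TZVP//B3LYP-D3(BJ)/def2-SVP in the gas phase of the ethylthio member lies 5.8 kcal/mol below that of the hydrogen member.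

What do the two transition states look like at the substituted carbon? The group stands on C5. The bond to ask about next is C5-O1. For this bond, C5-O1 at the transition state of the hydrogen member, 2.06 Å, is shorter than that bond at the transition state of the ethylthio member, 2.36 Å. By bond order is meant the Wiberg bond order in the IAO basis, at B3LYP-D3(BJ)/def2-SVP. By that measure, the share of its change in bond order that C5-O1 has made at the transition state of the ethylthio member, 20%, is smaller than that at the transition state of the hydrogen member, 34%.

And at the other end of the diene? There the bond in question is C3-C6. For this bond, the share of its change in bond order that C3-C6 has made at the transition state of the ethylthio member, 55%, is larger than that at the transition state of the hydrogen member, 46%. Within the ethylthio member, C3-C6 is further along than C5-O1 at the transition state of the ethylthio member. For the hydrogen member, the two shares stand side by side: C3-C6 has made 46% of its change in bond order at the transition state of the hydrogen member, and C5-O1 has made 34% of its change in bond order.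

Where does each transition state stand on its path? In the calculation, the transition state of the ethylthio member is early, and the transition state of the hydrogen member is central.

Where does the step end? The ring closes in `CCS[C@@H]1C=CC[C@@H](CF)O1` and in `FC[C@@H]1CC=CCO1`. The reaction energy in electronic energy between the separate, relaxed molecules of the two sides at ωB97M-V/def2-TZVP//B3LYP-D3(BJ)/def2-SVP in the gas phase for the ethylthio member, -32.0 kcal/mol, is lower than that for the hydrogen member, -29.8 kcal/mol.

One distance remains, and it is the length of C3-C6: C3-C6 at the transition state of the ethylthio member, 1.89 Å, is shorter than that bond at the transition state of the hydrogen member, 2.05 Å.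

Does the barrier go along with the C3-C6 distance at the transition state?

In this pair the lower barrier in electronic energy above the separated molecules at ωB97M-V/def2-TZVP//B3LYP-D3(BJ)/def2-SVP in the gas phase goes with the shorter C3-C6 distance at the transition state.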